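`C[C@@:3]1(c2ccncc2)[CH2:2][CH:6]=[N:7]1`

The question is how the opening of a four-membered ring responds to the exchange of one group on C3, and what that exchange does to the barrier, the transition state and the end of the step.

The single change is the group on C3: one member carries a 4-pyridyl group there, the other a 4-bromophenyl group. The 4-pyridyl group has a ring nitrogen opposite its point of attachment, and the 4-bromophenyl group has a bromine at that position of a benzene ring. The methyl group on C3 and the ring atoms C2, C6 and N7 are common to both. The 4-pyridyl member reacts as `C[C@@:3]1(c2ccncc2)[CH2:2][CH:6]=[N:7]1>>C/[C:3](c1ccncc1)=[N:7]\[CH:6]=[CH2:2]`, and the 4-bromophenyl member reacts as `C[C@:3]1(c2ccc(Br)cc2)[CH2:2][CH:6]=[N:7]1>>C/[C:3](c1ccc(Br)cc1)=[N:7]\[CH:6]=[CH2:2]`.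

Each reactant has a four-membered ring. Reading the drawings, C2-C3 breaks and the ring opens. C6-N7 drops to a single bond, C2-C6 rises to a double bond, and N7-C3 rises to a double bond. The changed group sits directly on C3, one end of the bond that breaks and also one end of N7-C3.

Three questions are open. How high is the barrier in each member? How far has C2-C3 come at each transition state? Where does each step end?

For all the energies that come now, unless the sentence names something else, read every energy as electronic energy at ωB97M-V/def2-TZVP on geometries from B3LYP-D3(BJ)/def2-SVP in the gas phase and every barrier as measured from the reactant at its lowest located minimum. On the height of the barrier, from the 4-pyridyl member to the 4-bromophenyl member the barrier in electronic energy above the reactant at its lowest located minimum at ωB97M-V/def2-TZVP//B3LYP-D3(BJ)/def2-SVP in the gas phase goes down by 1.2 kcal/mol, from 36.7 kcal/mol to 35.5 kcal/mol.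

Next come the two transition states. The bond to look at is C2-C3, the one with the changed group on its C3 end. In what comes now, the bond orders are of Wiberg's kind, in the IAO basis, at B3LYP-D3(BJ)/def2-SVP. On the progress of this bond, the share of its change in bond order that C2-C3 has made at the transition state of the 4-pyridyl member, 49%, and that at the transition state of the 4-bromophenyl member, 49%, are about the same. Along the path, the transition state is central in both members.

The products are `[CH2:2]=[CH:6]/[N:7]=[C:3](\C)c1ccncc1` and `[CH2:2]=[CH:6]/[N:7]=[C:3](\C)c1ccc(Br)cc1`, open chains in which C3 still carries the methyl group and the changed group. For the end of the step, the reaction energy in electronic energy between the reactant and the product, each at its lowest located minimum at ωB97M-V/def2-TZVP//B3LYP-D3(BJ)/def2-SVP in the gas phase for the 4-pyridyl member, -4.7 kcal/mol, and that for the 4-bromophenyl member, -5.3 kcal/mol, are about the same.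

The same two transition states also carry a second pair of barriers, and the barrier in electronic energy above the reactant at its lowest located minimum at B3LYP-D3(BJ)/def2-SVP in the gas phase for the 4-bromophenyl member, 30.5 kcal/mol, is lower than that for the 4-pyridyl member, 31.6 kcal/mol.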